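A: Start with the bonds. In `CCC[C@@H:4]1[O:2][O:8][O:6][CH2:5]1` a ring of five atoms holds three oxygens in a row, O2, O8 and O6, and two carbons, C4 and C5. C5-C4 breaks, and O8-O2 breaks. C5-O6 rises to a double bond, and O2-C4 rises to a double bond.

B: Then the ring falls into two fragments. Which atoms go where?

A: C5, O6 and O8 leave as `[O+:6]([O-:8])=[CH2:5]`, with a formal positive charge on O6 and a negative one on O8. C4 and O2 stay with the propyl chain as `CCC[CH:4]=[O:2]`.

B: How high is the saddle point between them? And which number do we mean when we say barrier?

A: A convention comes before any number: energies are given in electronic energy at ωB97M-V/def2-TZVP//B3LYP-D3(BJ)/def2-SVP in the gas phase, unless something else is named, and a barrier is counted from the reactant at its lowest located minimum.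

B: Good. The bare value, then.

A: For this ring opening the calculation finds a 28.6 kcal/mol barrier in electronic energy above the reactant at its lowest located minimum at ωB97M-V/def2-TZVP//B3LYP-D3(BJ)/def2-SVP in the gas phase.

B: That leaves out the vibrations. What does zero-point energy do?

A: As for that correction, going from electronic energy to electronic energy with zero-point energy at B3LYP-D3(BJ)/def2-SVP in the gas phase lowers the barrier, counted from the reactant at its lowest located minimum, by 2.1 kcal/mol. The result is a 26.5 kcal/mol barrier in electronic energy with zero-point energy above the reactant at its lowest located minimum at ωB97M-V/def2-TZVP//B3LYP-D3(BJ)/def2-SVP in the gas phase.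

B: And with the thermal terms?

A: The same saddle point stands as a 26.7 kcal/mol barrier in enthalpy above the reactant at its lowest located minimum at ωB97M-V/def2-TZVP//B3LYP-D3(BJ)/def2-SVP in the gas phase.

B: Next the free energy, all vibrations taken as harmonic.

A: On that step, going from electronic energy to free energy (harmonic, 1 atm) at B3LYP-D3(BJ)/def2-SVP in the gas phase lowers the barrier, counted from the reactant at its lowest located minimum, by 2.5 kcal/mol. Quoted this way, the computed value is a 26.1 kcal/mol barrier in free energy (harmonic, 1 atm) above the reactant at its lowest located minimum at ωB97M-V/def2-TZVP//B3LYP-D3(BJ)/def2-SVP in the gas phase.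

B: The propyl chain has soft vibrations. How are they handled in the alternative treatment?

A: After Grimme, the entropy of each vibration is placed between that of a harmonic oscillator and that of a free rotor, the softer the vibration the closer to the rotor, while zero-point energy and enthalpy stay harmonic.

B: What does the standard state change?

A: With harmonic modes, the other standard state yields a 26.1 kcal/mol barrier in free energy (harmonic, 1 M) above the reactant at its lowest located minimum at ωB97M-V/def2-TZVP//B3LYP-D3(BJ)/def2-SVP in the gas phase. With the soft modes treated, it yields a 26.3 kcal/mol barrier in free energy (low modes after Grimme, 1 M) above the reactant at its lowest located minimum at ωB97M-V/def2-TZVP//B3LYP-D3(BJ)/def2-SVP in the gas phase.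

B: And the soft-mode treatment at the gas standard state?

A: There the ring opening has a 26.3 kcal/mol barrier in free energy (low modes after Grimme, 1 atm) above the reactant at its lowest located minimum at ωB97M-V/def2-TZVP//B3LYP-D3(BJ)/def2-SVP in the gas phase. ωB97M-V/def2-TZVP puts the barriers of this class too high, and here B3LYP-D3(BJ)/def2-SVP happens to be the better guide: in the gas phase it gives this step an electronic barrier of 19.0 kcal/mol above the reactant at its lowest located minimum.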